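`C[CH:9]=[CH2:6].N=[C:1]=[O:5]`

The bonds that have to be made and changed lie between C1, O5, C6 and C9 in `C[CH:9]=[CH2:6].N=[C:1]=[O:5]>>[H]/N=[C:1]1/[O:5][CH:9](C)[CH2:6]1`. Sorted by what happens to the bonds, this step stands with steps that start from two molecules, from a public data set, recomputed alike, in which likewise a carbon-carbon bond forms, a carbon-oxygen bond forms, a carbon-carbon double bond becomes a single bond and a carbon-oxygen double bond becomes a single bond. The class takes in which changing bonds share an atom and leaves out all else in a structure; in size the members go up to 10 non-hydrogen atoms. C6-C1 forms and C9-O5 forms, while C9-C6 drops to a single bond and C1-O5 drops to a single bond. The alkene, `[CH2:6]=[CH:9]C`, is propene: C6 is its methylene end, with two hydrogens, and C9 bears one hydrogen and the methyl group. The other molecule, `N=[C:1]=[O:5]`, is isocyanic acid, a chain of three heavy atoms with a hydrogen on the nitrogen. Its central carbon, C1, has a double bond to that nitrogen and a double bond to O5, and it bears no hydrogen. O5 is the terminal atom, bonded to C1 alone. New in the product, `[H]/N=[C:1]1\[CH2:6][CH:9](C)[O:5]1`, is a four-membered ring of one oxygen, O5, and three carbons. The ring carbon C1 now bears the nitrogen through an exocyclic double bond, with the hydrogen on that nitrogen, and C9 now bears O5 beside its methyl group. On geometries from B3LYP-D3(BJ)/def2-SVP throughout: electronic energies in the gas phase, with barriers from the separated molecules. This step's barrier reads 52.7 kcal/mol at M06-2X/def2-TZVP and 50.8 kcal/mol at ωB97M-V/def2-TZVP, a move by -1.9 kcal/mol. Eight of ten of the 193 steps of its class computed alike show a move between -2.3 kcal/mol and -0.9 kcal/mol, with a median of -1.5 kcal/mol: this step lies inside that span. The barrier at ωB97M-V/def2-TZVP of a next step computed alike is estimated by its barrier at M06-2X/def2-TZVP with the class's median added, give or take 0.8 kcal/mol: it held in eight of ten or more of these steps. This step's own barriers, 52.7 kcal/mol at M06-2X/def2-TZVP and 50.8 kcal/mol at ωB97M-V/def2-TZVP, differ by 1.9 kcal/mol; once the median is added the distance is 0.4 kcal/mol (the sum: 51.2 kcal/mol): within the allowance. This step is one of the 193 steps counted.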